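At the reactant end of the path, before any bond has started to change, the reacting atoms form an open chain of five, with a methylene end at one terminus and a diazo nitrogen at the other: `[CH2:9]=[C:3](C)[C:8](=[N+:7]=[N-:5])C(C)(C)C`. In the labelled drawing of the whole step, that chain runs C9, C3, C8, N7, N5: `CC(C)(C)[C:8]([C:3](C)=[CH2:9])=[N+:7]=[N-:5]>>CC(C)(C)[C:8]1=[C:3](C)[CH2:9][N:5]=[N:7]1`. As drawn, from left to right, this step is a 1,5-electrocyclisation of a vinyldiazo compound to a 3H-pyrazole.

C9 is a terminal carbon with two hydrogens, joined by a double bond to C3. C3 bears a methyl group and is joined by a single bond to C8. C8 carries a tert-butyl group, whose central carbon has three methyl groups and no hydrogen, and C8 is joined by a double bond to N7. N7 is joined by a double bond to N5, the terminal nitrogen, which has no other neighbour. As drawn, N7 has a formal positive charge and N5 a formal negative charge, and the molecule is neutral overall.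

The product `C[C:3]1=[C:8](C(C)(C)C)[N:7]=[N:5][CH2:9]1` is a neutral ring of five atoms, three carbons and two nitrogens, and it is drawn with no formal charges. Between the two ends, C9-N5 forms, and this is the one new bond of the step; no bond breaks outright. C9-C3 drops to a single bond. C3-C8 rises to a double bond. C8-N7 drops to a single bond. N7-N5 is drawn as a double bond in both structures. In the product, then, C8 is bonded to N7, to C3 and to the tert-butyl group; C3 is bonded to C8, to C9 and to the methyl group; C9 is bonded to C3 and N5. So the two termini of the chain are joined, and the chain becomes the ring.

What the drawings give is the connectivity at the two ends of the path, and nothing about how the changes are spaced between them. N7 carries no substituent in either structure. The groups at the reacting carbons stay in place from one end to the other: the tert-butyl group on C8, the methyl group on C3, two hydrogens on C9.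

Counted from the minimum at the reactant end of the path, the energies are electronic, at B3LYP-D3(BJ)/def2-SVP in the gas phase; how far a bond has come is measured by the share made of its change in Wiberg bond order from end to end of the path. The barrier comes to 22.7 kcal/mol, the reaction energy to -12.6 kcal/mol. The saddle point has C9-N5 at 2.20 Å (bond order 0.43). The 77 steps of its class, computed alike, have a median of 41% for how far the forming bond has come at the saddle point, and eight of ten lie between 38% and 43%; here it is 39%: this step lies at the lower edge of that span, within a point of its end. Up to a reaction energy of -3.9 kcal/mol, their median, these steps make up the half with the lower reaction energies, with saddle points at a median of 39%; the other half at 42%: in this class the bonds have come less far at the saddle points of the steps with the lower reaction energies; this step is of the half with the lower reaction energies. Three classes computed alike, in the order of their median reaction energies, each with that median and with the median of how far the bonds have come at its saddle points: 132 steps of the kind a 1,3-dipolar cycloaddition of a nitrile oxide to an alkyne: -76.2 kcal/mol, 18%; 399 steps of the kind a 1,3-dipolar cycloaddition of a nitrone to an alkene: -20.2 kcal/mol, 39%; this step's own class, 77 steps: -3.9 kcal/mol, 41%. In this step's class the bonds have come within 3 points of the class's median in eight of ten or more of the steps: so much to allow for on a next step of the class; less far the lower that next step's reaction energy. At the more reliable ωB97M-V/def2-TZVP the median reaction energy for this step's class would be about -11 kcal/mol in place of -3.9 kcal/mol.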